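`O=[C:8]1NN[CH2:7][O:9]1`

Student: How does this five-membered ring open into a chain with two formyl groups, and what happens to the hydrogen on C7?

Tutor: Start with what sits around the reacting atoms in `O=[C:8]1NN[CH2:7][O:9]1>>O=[CH:8]NN[CH:7]=[O:9]`. On the left, C8 carries a carbonyl oxygen, a ring nitrogen and the ring oxygen O9. C7 carries a ring nitrogen, O9 and two hydrogens, one of which is H7. The ring oxygen O9 therefore links the two carbons, and the ring holds five atoms: C8, two nitrogens, C7 and O9. On the right the ring is gone, and C7 and C8 each belong to a formyl group, one on each nitrogen. Reading across, C8-H7 forms, C7-H7 and C8-O9 break, and C7-O9 rises to a double bond. The reacting atoms C7, H7, C8 and O9 make a ring of four atoms at the transition state.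

What would one expect from the structures alone? The forecaster reasoned that a hydride crossing so tight an arrangement would suffer poor orbital overlap. The forecaster argued that the nitrogen lone pair next to C8 would damp the electrophilicity of that carbon. The forecaster mistook C8-O9 for the weakest link of the ring, though the N-N bond is weaker, and it expected C8-O9 to begin lengthening first. The hydride transfer should then come as the main event near the saddle, so the forecaster pictured two recognizable stages through a single transition state. The forecaster expected that saddle roughly midway, since it judged the step to be exothermic but not enormously so.

Now for the path itself. What follows is electronic energy at B3LYP-D3(BJ)/def2-SVP in the gas phase wherever nothing else is named, with each barrier counted from the minimum at the reactant end of the path. Also, bond orders are Wiberg bond orders in the IAO basis. Keep your eye on H7 and on C8-O9: 23% into the stretch of the path in which the bonds change, the electronic energy at B3LYP-D3(BJ)/def2-SVP in the gas phase stands at 61.1 kcal/mol above the minimum at the reactant end of the path; C8-H7 is 1.78 Å long (bond order 0.11), C7-H7 is 1.35 Å long (0.74), C8-O9 is 1.55 Å long (0.75).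

Where does the transition state lie? The transition state lies at 37% of the stretch of the path in which the bonds change.

How far have the bonds changed at that point? The blind forecast that the transition state would be central holds: the three forming and breaking bonds have made 49% of their change in bond order at the transition state, on average: by that measure (under 40% early, over 60% late) it is central; where it lies on the way, in per cent of the stretch, is another measure.

The climb to this saddle comes out as a barrier in electronic energy above the minimum at the reactant end of the path at ωB97M-V/def2-TZVP//B3LYP-D3(BJ)/def2-SVP in the gas phase that comes to 80.3 kcal/mol. The path's own level has a barrier in electronic energy above the minimum at the reactant end of the path at B3LYP-D3(BJ)/def2-SVP in the gas phase that comes to 77.8 kcal/mol. The blind forecast of 55.0 kcal/mol for the barrier in electronic energy above the minimum at the reactant end of the path at B3LYP-D3(BJ)/def2-SVP in the gas phase came out 22.8 kcal/mol too low.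

Do the bonds change together or one after the other? The blind forecast that the path would run in two stages does not hold: along the path the bonds change in one stage. C7-H7 reaches half of its change at 33% of the stretch of the path in which the bonds change, C8-H7 reaches half of its change at 38% of that stretch, and C8-O9 reaches half of its change at 50% of that stretch. As for the sequence, the blind forecast that C8-O9 would change before C7-H7 along the path has the numbers leaning against it: they put C7-H7 ahead, though not by enough on every measure for a firm call.

Go on along the path to C8-H7 and C8-O9, where 97% into the stretch of the path in which the bonds change, the electronic energy at B3LYP-D3(BJ)/def2-SVP in the gas phase stands at 27.8 kcal/mol above the minimum at the reactant end of the path; C8-H7 is 1.12 Å long (bond order 0.88), C7-H7 is 2.35 Å long (0.00), C8-O9 is 2.06 Å long (0.15). The point at 97% of that stretch is not the path's end: its energy stands 36.4 kcal/mol above the minimum at the product end of the path. The step has a -8.6 kcal/mol reaction energy in electronic energy between the minima at the two ends of the path at B3LYP-D3(BJ)/def2-SVP in the gas phase.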